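`Fc1cc(F)cc([C:1]2=[CH:3][C@@H:6]3O[C@H:7]2[CH:8]=[CH:2]3)c1>>Fc1cc(F)cc([C:1]#[CH:3])c1.o1[cH:6][cH:2][cH:8][cH:7]1`

`F[C:1]1=[CH:3][C@H:6]2O[C@@H:7]1[CH:8]=[CH:2]2>>F[C:1]#[CH:3].o1[cH:6][cH:2][cH:8][cH:7]1`

The two reactions drawn here belong to one class: read from left to right, each is a retro-Diels-Alder loss of an alkyne from a 7-oxanorbornadiene to a furan.

The single change between the two structures is the group on C1: the 3,5-difluorophenyl member carries a 3,5-difluorophenyl ring at that atom, joined through one ring carbon, and the fluoro member carries a fluorine atom. Every other atom is bonded alike in the two reactants, though the bridged frameworks are drawn as mirror images, which does not affect the barriers. Each reactant is a six-membered carbocycle spanned by a bridge of one oxygen atom. C6 and C7 are the bridgehead carbons, each bearing one hydrogen and the bridging oxygen. C6 is also bonded to C3 and C2, and C7 to C1 and C8. The two double bonds of the reactant are C1-C3 and C2-C8. In both reactions, C6-C3 and C7-C1 break, and no new bond between separate atoms is drawn. C1-C3 becomes the triple bond of the alkyne. In the part that keeps the oxygen, C6-C2 and C8-C7 rise to double bonds, C2-C8 drops to a single bond, and the oxygen remains bonded to C6 and C7. The changed group stands directly on C1, an atom that loses a bond, and C3 at the other end of the alkyne carries a hydrogen. Both reactions release furan, a five-membered ring. The alkyne of the 3,5-difluorophenyl member bears that ring and a hydrogen at its two ends; the alkyne of the fluoro member bears a fluorine and a hydrogen.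

One set of geometries, from B3LYP-D3(BJ)/def2-SVP, serves both levels; the kind of energy and the medium stay the same throughout: electronic energy, in the gas phase; the two barriers have the same kind of zero: the reactant at its lowest located minimum; which barrier is the lower is said only for gaps over 1.0 kcal/mol. The barriers at B3LYP-D3(BJ)/def2-SVP are 35.0 kcal/mol for the 3,5-difluorophenyl member and 43.5 kcal/mol for the fluoro member: the 3,5-difluorophenyl member has the lower barrier, by 8.5 kcal/mol. The 3,5-difluorophenyl member comes to a barrier of 41.5 kcal/mol at ωB97M-V/def2-TZVP, the fluoro member to one of 50.0 kcal/mol: the two lie 8.5 kcal/mol apart, and the 3,5-difluorophenyl member has the lower barrier. Going from B3LYP-D3(BJ)/def2-SVP to ωB97M-V/def2-TZVP, the barrier of the 3,5-difluorophenyl member moves by +6.5 kcal/mol, that of the fluoro member by +6.5 kcal/mol: taken as the fluoro member's barrier less the 3,5-difluorophenyl member's, the gap is +8.5 kcal/mol before the change and after, the same to the tenth. With 202 pairs of 157 reactions of this class counted, a single barrier moves by a median of 5.6 kcal/mol, the gap of a pair by a median of 0.4 kcal/mol, signs left aside; eight of ten gaps stay within 0.9 kcal/mol; of the 95 pairs whose gap is called at B3LYP-D3(BJ)/def2-SVP, the order at ωB97M-V/def2-TZVP is the same in 73, the reverse in none and too close to call in 22; this pair is among those counted. Should a further pair of this class come up, the gap at B3LYP-D3(BJ)/def2-SVP carries over to ωB97M-V/def2-TZVP as it is, within 0.9 kcal/mol in eight cases of ten; a barrier by itself moves by 5.6 kcal/mol in the median, at least twice as far as a gap (0.4 kcal/mol); what is counted is what the change of level does to a pair's gap, not the error of either level. This pair's gap moves by 0.0 kcal/mol, within the allowance of 0.9 kcal/mol; the order of the two holds, with the 3,5-difluorophenyl member the lower at B3LYP-D3(BJ)/def2-SVP as at ωB97M-V/def2-TZVP.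

How often such an estimate holds was counted on some computed cases of the class; for further cases it may hold less often.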